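Notes to self on one change. Both reactions use the diazo partner `CC(=O)[C:8](C)=[N+:4]=[N-:5]`: C8 carries a methyl group and an acetyl group and is bonded to N4, with N5 at the terminal end. The change sits on the nitrile partner. `C1COC([C:3]#[N:1])O1` has a 1,3-dioxolan-2-yl ring on C3, the ring carbon bound to C3 standing between two oxygens, and `CCC[C:3]#[N:1]` has a propyl chain on C3. Nothing else differs.

Drawn for the 1,3-dioxolan-2-yl member: `CC(=O)[C:8](C)=[N+:4]=[N-:5].C1COC([C:3]#[N:1])O1>>CC(=O)[C@:8]1(C)[N:4]=[N:5][N:1]=[C:3]1C1OCCO1`. C8-C3 forms and N5-N1 forms, and a ring of five atoms closes through C8, N4, N5, N1 and C3. C8-N4 drops to a single bond, and C3-N1 drops to a double bond. The propyl reaction gives `CCC[C:3]1=[N:1][N:5]=[N:4][C@:8]1(C)C(C)=O` through the two corresponding new bonds. In both products C8 is a ring carbon that keeps its methyl and acetyl groups. The varied group stands directly on a reacting atom: C3 gains a bond to C8 and is itself bonded to N1.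

What does swapping the group on C3 do to the barrier? And what happens at each of the two new bonds, the one on C3 and the one at the other end of the ring?

Energies are given in electronic energy at ωB97M-V/def2-TZVP//B3LYP-D3(BJ)/def2-SVP in the gas phase and a barrier is counted from the separated molecules, unless something else is named. For the barrier itself, from the 1,3-dioxolan-2-yl member to the propyl member the barrier in electronic energy above the separated molecules at ωB97M-V/def2-TZVP//B3LYP-D3(BJ)/def2-SVP in the gas phase goes up by 5.0 kcal/mol, from 19.1 kcal/mol to 24.1 kcal/mol.

Now the transition states. By bond order is meant the Wiberg bond order in the IAO basis, by charge the IAO charge, at B3LYP-D3(BJ)/def2-SVP. The reacting atoms form a ring of five atoms at each transition state, with the carbonyl group on C8 s-trans. As for position on the path, the transition state is early in both members. The 1,3-dioxolan-2-yl member shows lengths of 1.97 Å for C8-C3 and 2.23 Å for N5-N1 at the transition state of the 1,3-dioxolan-2-yl member. The propyl member shows lengths of 1.99 Å for C8-C3 and 2.16 Å for N5-N1 at the transition state of the propyl member.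

Starting with C8-C3, the bond on the varied atom, the two members are about the same in the C8-C3 distance, the charge on C8, the charge on N5 and the charge on N1, all at the transition state. Then N5-N1, at the other end of the forming ring: N5-N1 at the transition state of the 1,3-dioxolan-2-yl member, 2.23 Å, is longer than that bond at the transition state of the propyl member, 2.16 Å. Back to the atom that carries the change, C3 itself: the charge on C3 at the transition state of the propyl member, 0.09 e, is more positive than that at the transition state of the 1,3-dioxolan-2-yl member, 0.03 e.

Where does each step end? The reaction energy in electronic energy between the separate, relaxed molecules of the two sides at ωB97M-V/def2-TZVP//B3LYP-D3(BJ)/def2-SVP in the gas phase for the 1,3-dioxolan-2-yl member, -13.5 kcal/mol, is lower than that for the propyl member, -7.7 kcal/mol. For comparison, the barrier in electronic energy above the separated molecules at B3LYP-D3(BJ)/def2-SVP in the gas phase for the 1,3-dioxolan-2-yl member, 15.3 kcal/mol, is lower than that for the propyl member, 20.9 kcal/mol.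

Does the barrier go along with the N5-N1 distance at the transition state in this pair?

In this pair the lower barrier in electronic energy above the separated molecules at ωB97M-V/def2-TZVP//B3LYP-D3(BJ)/def2-SVP in the gas phase goes with the longer N5-N1 distance at the transition state.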